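`C[C@@H]1C(=O)[O:2][CH2:3]1`

Notes to self on the loss of dihydrogen from a methyl-substituted four-membered lactone. The reacting atoms form a ring of three: C3, H3a and H3b. C3 is the ring methylene carbon of `C[C@@H]1C(=O)[O:2][CH2:3]1`; it is bonded to the ring oxygen O2 on one side and to the methyl-bearing stereocentre on the other, and it carries both hydrogens that leave. The whole step is `C[C@@H]1C(=O)[O:2][CH2:3]1>>C[C@@H]1C(=O)[O+:2]=[C-:3]1.[H][H]`.

Reading the drawings: C3-H3a breaks, C3-H3b breaks, and H3a-H3b forms. Both hydrogens come off one carbon and end up joined as `[H][H]`. What remains is `C[C@H]1[C-:3]=[O+:2]C1=O`, still a four-membered ring, with C3 now bare of hydrogen and drawn with a formal negative charge next to a formally positive O2. The carbonyl group and the methyl group are untouched in the drawings.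

Questions I want answered while walking along the path. How high is the top? Where on the path does the transition state lie? Do the three bonds change in one go or in separate stages? How far along are the bonds at the top?

Conventions, so I do not mix things up when I reread this: bond orders are Wiberg bond orders in the IAO basis and charges are IAO charges. For the energies, barriers are counted from the minimum at the reactant end of the path; unless something else is named they are given in electronic energy, in the gas phase, at B3LYP-D3(BJ)/def2-SVP.

Start near the reactant end and look at the three sides of the triangle, keeping an eye on how the two bonds from C3 to hydrogen stand next to each other. 8% into the stretch of the path in which the bonds change, the electronic energy at B3LYP-D3(BJ)/def2-SVP in the gas phase stands at 75.9 kcal/mol above the minimum at the reactant end of the path; H3a-H3b is 1.29 Å long (bond order 0.05), C3-H3a is 1.51 Å long (0.83), C3-H3b is 1.10 Å long (0.88).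

Now the location of the top. The calculation gives that the transition state comes at 38% of the stretch of the path in which the bonds change. There the three sides are worth writing down again: 38% into the stretch of the path in which the bonds change, the electronic energy at B3LYP-D3(BJ)/def2-SVP in the gas phase stands at 97.0 kcal/mol above the minimum at the reactant end of the path; H3a-H3b is 0.93 Å long (bond order 0.43), C3-H3a is 1.87 Å long (0.48), C3-H3b is 1.29 Å long (0.53). On the character of this point, judged by how far the bond changes have come, the transition state is central. For the pair made of the second breaking bond and the new bond, at the transition state, C3-H3b and H3a-H3b are about equally far along.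

The midpoints of the individual bonds are worth a line each. For the two bonds to carbon, C3-H3a is half changed at 38% of the stretch of the path in which the bonds change, and C3-H3b is half changed at 42% of that stretch. For the new bond, H3a-H3b is half changed at 43% of that stretch.

On the question of stages, the path runs in one stage.

How high, then? The calculation gives a 97.0 kcal/mol barrier in electronic energy above the minimum at the reactant end of the path at B3LYP-D3(BJ)/def2-SVP in the gas phase. On the same geometries, the second method gives a 99.6 kcal/mol barrier in electronic energy above the minimum at the reactant end of the path at ωB97M-V/def2-TZVP//B3LYP-D3(BJ)/def2-SVP in the gas phase.

Finally the product end. The things to check here are the distance between the two hydrogens, how far each of them stands from C3, and where the energy has ended up. 98% into the stretch of the path in which the bonds change, the electronic energy at B3LYP-D3(BJ)/def2-SVP in the gas phase stands at 89.0 kcal/mol above the minimum at the reactant end of the path; H3a-H3b is 0.77 Å long (bond order 0.93), C3-H3a is 2.70 Å long (0.06), C3-H3b is 2.07 Å long (0.07).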